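Which bonds have to be made and broken here? Read them off the drawing: `C[Si](C)(C)[C:1]([CH:3]=[CH2:2])=[N+:8]=[N-:6]>>C[Si](C)(C)[C:1]1=[CH:3][CH2:2][N:6]=[N:8]1`. As drawn, from left to right, this step is a 1,5-electrocyclisation of a vinyldiazo compound to a 3H-pyrazole. What does the reactant offer you? C1 is the diazo carbon: N8 stands on it with the positive formal charge, and the terminal N6 carries the negative one. C1 also bears the trimethylsilyl group and the vinyl unit, whose C3 is a CH and whose C2 is a methylene end. What is new? C2-N6 forms, and this bond closes a five-membered ring. And what breaks? No atom leaves its partner; the drawn bond orders change instead. C2-C3 drops to a single bond, C1-N8 drops to a single bond, and C3-C1 rises to a double bond. The product carries no formal charges. The structures are the gas-phase ones throughout, and a solvent model is laid on them in single-point calculations; the barriers told here are electronic energies, all at B3LYP-D3(BJ)/def2-SVP; each barrier stands above the reactant at its lowest located minimum. In a conductor-like polarizable continuum model of acetonitrile this step's barrier is 28.7 kcal/mol; in the SMD (solvation model based on density) continuum model of acetonitrile it is 28.1 kcal/mol, a shift of -0.6 kcal/mol with the change of model. Taking the 97 counted steps of the class together, eight of ten shifts lie from -0.7 kcal/mol to -0.3 kcal/mol, around a median of -0.6 kcal/mol; this step is one of the counted; it lies within that span. Where a further step of this class comes in, take 0.6 kcal/mol off the value in the conductor-like model of acetonitrile, and the result estimates that step's barrier in the SMD model of acetonitrile, plus or minus 0.3 kcal/mol (so far does the span reach from its median); that margin is on the change of model alone. For the step at hand, 28.7 kcal/mol less 0.6 kcal/mol gives 28.1 kcal/mol, the very value computed in the SMD model of acetonitrile, to the tenth; the barrier in the conductor-like model of acetonitrile, left as it is, lies 0.6 kcal/mol from the value computed in the SMD model of acetonitrile.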